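`C/[N:7]=[N+:4](\C)[N-:9]C.FC(F)(F)[C:5]#[C:2]C(F)(F)F`

Take the bonds N7-C5 and N9-C2 and look for them in this reaction: `C/[N:7]=[N+:4](\C)[N-:9]C.FC(F)(F)[C:5]#[C:2]C(F)(F)F>>C[N:7]1[N:4](C)[N:9](C)[C:2](C(F)(F)F)=[C:5]1C(F)(F)F`. The step drawn here, read from left to right, is a 1,3-dipolar cycloaddition of an azimine to an alkyne.

What do you have on the left? The azimine is a chain of three nitrogens, N7, N4 and N9. N7 is joined to N4 by a double bond, N4 bears a formal positive charge, and N9 bears a formal negative charge. Its partner is the alkyne, whose carbons C5 and C2 are joined by a triple bond.

And on the right? You have one neutral molecule, a five-membered ring made of N7, N4, N9, C2 and C5. Each ring nitrogen there has three single bonds: two within the ring and one to a carbon outside it.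

Which bonds are new? N7-C5 forms between the doubly bonded end of the nitrogen chain and one alkyne carbon. N9-C2 forms between the negatively charged end of the chain and the other alkyne carbon. Two bonds form and none breaks. Which bonds lose multiplicity? N7-N4 drops to a single bond, and the triple bond C5-C2 becomes the double bond of the ring.

What sits at these atoms? N7 and N9 each carry a methyl group, and so does N4 between them. C5 and C2 each carry a trifluoromethyl group.

Electronic energies in the gas phase are used throughout; both levels are run on one set of geometries, from B3LYP-D3(BJ)/def2-SVP; a reaction energy is the difference between the separate, relaxed molecules of the two sides. At B3LYP-D3(BJ)/def2-SVP this step's reaction energy is -63.5 kcal/mol; at B3LYP-D3(BJ)/def2-TZVP it is -52.8 kcal/mol; the shift is +10.7 kcal/mol. Over 413 counted steps of this class, the shift has its median at +9.5 kcal/mol; +7.8 kcal/mol to +11.4 kcal/mol holds eight of ten; among those counted, this step lies inside that span. On a further step of the class, its reaction energy at B3LYP-D3(BJ)/def2-SVP plus 9.5 kcal/mol stands for the one at B3LYP-D3(BJ)/def2-TZVP, allowing 1.9 kcal/mol, that span's farthest reach from its median; the margin tells how well the one level can stand in for the other in this class, not how accurate either is. This step by the rule: -63.5 kcal/mol plus 9.5 kcal/mol comes to -54.0 kcal/mol, against -52.8 kcal/mol at B3LYP-D3(BJ)/def2-TZVP, a gap of 1.2 kcal/mol, inside the margin.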